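What do the drawn structures say before any energy is asked for? In `C[CH2:1]O`, C1 carries a methyl group, a hydroxyl group and the hydrogen H1. In `C=[C:5]=[N+:2](C)[O-:7]`, C5 sits between a terminal methylene carbon and the positively charged N2, and N2 bears a methyl group and the negatively charged O7. The product is `C=[C:5]([N:2](C)[OH:7])[CH:1](C)O`.

Which bonds have to change to get there? C1-H1 breaks. C1-C5 forms, and O7-H1 forms. N2-C5, drawn double in the reactant, drops to a single bond. The formal charges on N2 and O7 are gone in the product. At the saddle point the reacting atoms form a ring of five atoms: C1, H1, O7, N2 and C5.

How high is the climb to that ring? A number needs its convention stated beforehand: unless something else is named, an energy here is an electronic energy at B3LYP-D3(BJ)/def2-SVP in the gas phase, and a barrier is counted from the separated molecules. The saddle point and the minima on both sides were optimised at B3LYP-D3(BJ)/def2-SVP, and for this step the calculation gives a barrier of 28.8 kcal/mol in electronic energy above the separated molecules at B3LYP-D3(BJ)/def2-SVP in the gas phase.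

A sceptic then asks how firmly that value stands. What does the barrier become when the energies are taken again at another level on the structures already found? Start with the level closest in name. There the calculation gives a barrier of 34.8 kcal/mol in electronic energy above the separated molecules at B3LYP/def2-SVP//B3LYP-D3(BJ)/def2-SVP in the gas phase. As for the size of the move, going from B3LYP-D3(BJ)/def2-SVP to B3LYP/def2-SVP//B3LYP-D3(BJ)/def2-SVP, in electronic energy in the gas phase, raises the barrier, counted from the separated molecules, by 6.0 kcal/mol.

What about a level that differs in name throughout? Here the calculation gives a barrier of 35.0 kcal/mol in electronic energy above the separated molecules at ωB97M-V/def2-TZVP//B3LYP-D3(BJ)/def2-SVP in the gas phase. Against the starting value, going from B3LYP-D3(BJ)/def2-SVP to ωB97M-V/def2-TZVP//B3LYP-D3(BJ)/def2-SVP, in electronic energy in the gas phase, raises the barrier, counted from the separated molecules, by 6.3 kcal/mol.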